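Student: How do I think through this step from the drawing alone, `Cc1cc(C)c2nc(C3CC3)c[c:9]([C@H:6](O)[C@@H]3CCCCN3)c2c1.O=C1c2ccccc2C(=O)[N:7]1[O:2]>>Cc1cc(C)c2nc(C3CC3)c[c:9]([C:6](O)[C@@H]3CCCCN3)c2c1.O=C1c2ccccc2C(=O)[N:7]1[OH:2]`?

Tutor: Begin with what surrounds the reacting atoms. C6 carries a hydroxyl group and H6. It is bonded to C9, a ring carbon of the quinoline, which also bears two methyl groups and a cyclopropyl group elsewhere. Its remaining neighbour is a carbon of the piperidine ring, the one next to that ring's nitrogen. On the other partner, the phthalimide oxyl, O2 sits on N7, and N7 stands between two carbonyl groups.

Now compare the two sides of the arrow. On the right, the former H6 sits on O2 and C6 has three neighbours, so C6-H6 breaks and H6-O2 forms. In kind, the step is a hydrogen atom transfer to the phthalimide N-oxyl radical.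

That leaves some questions to ask. Where does H6 stand between C6 and O2 in the transition state? And what becomes of the bonds beside the reacting atoms, C9-C6 and N7-O2?

Take the hydrogen first. The calculation returns a C6-H6 length of 1.10 Å at the reactant end of the path and H6-O2 at 0.97 Å at the path's end. The transition state lies between these pictures, with lengths of 1.27 Å for H6-O2 and 1.31 Å for C6-H6 at the saddle.

For the neighbouring bond on the substrate, the optimised structures have C9-C6 of length 1.51 Å in the path's first minimum, C9-C6 at 1.49 Å at the saddle and C9-C6 at 1.40 Å at the end of the path. On the oxyl side, the same three pictures give an N7-O2 distance of 1.25 Å in the path's first minimum, N7-O2 at 1.32 Å in the transition state and N7-O2 at 1.36 Å at the path's product end.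

How high is the barrier, and where does the step end? Now the energies, and the scale is gas-phase free energy (Grimme's treatment of low modes, 298 K, 1 atm), from the complex of both partners. The origin of structures and energies is a neural network potential, OrbMol v2. The potential imitates ωB97M-V/def2-TZVPD. A small network taught on like steps at the potential's target DFT level adjusted the electronic energies and left the geometries unchanged. The hydrogen transfer has an activation barrier of 17.9 kcal/mol. The step closes with an energy change of 0.4 kcal/mol from the first minimum to the last, the products staying together as one complex. The barrier is counted from a single conformer and arrangement of the partners, and a lower one is not ruled out. The drawing leaves out a hydrogen bond from H6 to a hydroxyl oxygen, present at the transition state and at the end. The correction enters the electronic energy only, and the thermal terms are the potential's own.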